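The bonds to be made and broken are named below by the atom labels of the reaction `C[O:5]/[C:9](C)=[C:3](/O)[C:2]#N>>C[O:5][C:2]#N.C[C:9]#[C:3]O`. The steps of one class all share one pattern of changing bonds between the same elements; in this step a carbon-oxygen bond forms, a carbon-carbon bond breaks, a carbon-oxygen bond breaks and a carbon-carbon double bond becomes a triple bond; the members are steps that start from one molecule, taken from a public data set and computed anew. Membership goes by the changing bonds and by which of them share an atom, not by what else the molecule bears; the largest member has 10 non-hydrogen atoms. O5-C2 has to form, C3-C2 and C9-O5 break, and C9-C3 rises to a triple bond. The reactant `C[O:5]/[C:9](C)=[C:3](/O)[C:2]#N` is an open-chain alkene with four groups on its double bond. C9 bears a methyl group and the methoxy group, attached through O5. C3 bears a hydroxyl group and the cyano group, whose carbon is C2 and which is triple-bonded to an unlabelled nitrogen. As drawn, the methoxy group and the cyano group stand on the same side of the C9-C3 double bond, and the hydroxyl group stands across the double bond from the methoxy group. At the saddle point the reacting atoms O5, C9, C3 and C2 form a ring of four atoms. The step splits one molecule into two, and all three structures are neutral. In the product `C[O:5][C:2]#N`, methyl cyanate, O5 now links the methyl group to C2. The product `C[C:9]#[C:3]O` has the new triple bond between C9 and C3, with the methyl group on C9 and the hydroxyl group on C3. Counted from the minimum at the reactant end of the path: electronic energies, gas phase, geometries from B3LYP-D3(BJ)/def2-SVP throughout. At B3LYP-D3(BJ)/def2-SVP this step's barrier is 81.1 kcal/mol, at ωB97M-V/def2-TZVP 86.0 kcal/mol: a move by +4.9 kcal/mol. Of its class 87 steps are computed alike: for them that move has a median of +0.3 kcal/mol, and eight of ten lie between -4.0 kcal/mol and +4.1 kcal/mol: this step lies over the upper end of that span. A small median move, +0.3 kcal/mol: the allowance is what to mind; the barrier at ωB97M-V/def2-TZVP of a next step computed alike is estimated by its barrier at B3LYP-D3(BJ)/def2-SVP with the class's median added, give or take 4.3 kcal/mol: in the class itself that held for eight of ten or more of the steps. This step's own barriers, 81.1 kcal/mol at B3LYP-D3(BJ)/def2-SVP and 86.0 kcal/mol at ωB97M-V/def2-TZVP, differ by 4.9 kcal/mol; the sum with the median, 81.4 kcal/mol, is 4.6 kcal/mol off, outside the allowance. The 87 steps counted include this step.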